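`[H]/N=[CH:5]\[C:3](C)(C)[C:4](O)=[O:6]`

One reactant, two ways to go. The reactant is `[H]/N=[CH:5]\[C:3](C)(C)[C:4](=O)[OH:9]`. C3 carries two methyl groups, the imine carbon C5 and the acid carbon C4. C4 holds two oxygens: the hydroxyl oxygen O9 and the carbonyl oxygen O6.

I write out channel 1 as `[H]/N=[CH:5]\[C:3](C)(C)[C:4](=O)[OH:9]>>C[C:3](C)=[C:4]=O.[H]/N=[CH:5]\[OH:9]`. C3-C5 breaks. C5-O9 forms. C4-O9 breaks. The hydroxyl group goes over to C5, and two molecules result: `CC(C)=C=O` and `[H]/N=C\O`.

I write out channel 2 as `[H]/N=[CH:5]\[C:3](C)(C)[C:4](O)=[O:6]>>[H]/N=[CH:5]\[O:6][C:4](O)=[C:3](C)C`. C3-C5 breaks here as well. C5-O6 forms. No second bond breaks, and the product is one molecule, `[H]/N=[CH:5]\[O:6][C:4](O)=[C:3](C)C`. In the drawing, C4-O6 drops to a single bond and C3-C4 rises to a double bond.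

What the two share: the imine carbon leaves C3 for an oxygen on C4, and the reacting atoms form a ring of four atoms at each transition state. What differs: which oxygen takes C5, and whether that oxygen stays on C4.

My questions. How stretched is C3-C5 at each saddle point? How close is the oxygen to C5? How high is each barrier?

I take channel 1. Its optimised saddle point has lengths of 1.78 Å for C5-O9 and 2.40 Å for C3-C5 and 1.66 Å for C4-O9 at the transition state of channel 1. I need a yardstick for bond change: bond orders are Wiberg bond orders in the IAO basis, at B3LYP-D3(BJ)/def2-SVP on the data set's geometries. On the breaking carbon-carbon bond and the new bond to oxygen: C3-C5 stands at 79% of its change in bond order at the transition state of channel 1, and C5-O9 stands at 44% of its change in bond order. On the other oxygen bond: C4-O9 stands at 48% of its change in bond order. Setting the breaking bonds against each other, at the transition state of channel 1, C3-C5 is further along than C4-O9.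

Now channel 2. Its saddle point shows lengths of 1.90 Å for C5-O6 and 2.33 Å for C3-C5 at the transition state of channel 2. On how far each has come: C3-C5 stands at 80% of its change in bond order, and C5-O6 stands at 34% of its change in bond order. In the calculation, C3-C5 is further along than C5-O6 at the transition state of channel 2.

Now I need energies. A convention before any of them: what follows is electronic energy at B3LYP-D3/TZVP in the gas phase wherever nothing else is named, with each barrier counted from the reactant as the data set optimised it on its own. The energies are the RGD1 data set's own, at B3LYP-D3/TZVP; the set assigned each saddle point to its reaction with a trained classifier and reports no path followed from any of them at a DFT level; bond orders and charges are ours, at B3LYP-D3(BJ)/def2-SVP on the data set's geometries.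

The two product sides come next. Computed, the reaction energy in electronic energy at B3LYP-D3/TZVP in the gas phase (between the molecules of the two sides, each as the data set optimised it on its own) on channel 2, 23.7 kcal/mol, is lower than that on channel 1, 33.2 kcal/mol.

Then the barriers. The calculation finds that going from channel 1 to channel 2 lowers the barrier in electronic energy at B3LYP-D3/TZVP in the gas phase (above the reactant as the data set optimised it on its own) by 7.0 kcal/mol, from 75.5 kcal/mol to 68.5 kcal/mol. The verdict: channel 2 has the lower barrier of the two channels told here.

What sets the two saddle points apart? I check their position between the two sides: the transition state is central in both channels. I check the shared bond by its share of change: the share of its change in bond order that C3-C5 has made at the transition state of channel 1, 79%, and that at the transition state of channel 2, 80%, are about the same. I check the same bond by its length: C3-C5 at the transition state of channel 2, 2.33 Å, is shorter than that bond at the transition state of channel 1, 2.40 Å.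

Does the C3-C5 distance at the transition state go along with the barrier here?

In this pair the lower barrier in electronic energy at B3LYP-D3/TZVP in the gas phase goes with the shorter C3-C5 distance at the transition state.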